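Take `CC(C)O[CH2:1][C:6][Cl:7]>>CC(C)O/[CH:1]=[CH:6]\[Cl:7]` and look for the bonds that have to be made and broken: H1-C6 has to form and H1-C1 has to break. As drawn, from left to right, this step is a 1,2-shift of hydrogen in a singlet carbene.

What are you looking at on the left? Read the reactant from its open end. A central carbon with two methyl groups is joined to an oxygen, and that oxygen is joined to C1. C1 is a methylene carbon: it bears the oxygen, H1, a second hydrogen and C6. And what does C6 bear? Two bonds in all, one to C1 and one to Cl7, and no hydrogen. That two-bonded carbon is the carbene centre of the drawing. You will find no ring and no formal charge anywhere in the structure.

Now compare the two sides of the arrow. Do any atoms enter or leave? None do: one molecule stands on the left, one molecule stands on the right, and the atoms are the same. Where is H1 on each side? It is bonded to C1 on the left and to C6 on the right, and those two carbons are directly bonded to each other on both sides. So the hydrogen that changes partner is one of the two on C1, and the neighbouring carbon is the one that receives it. The second hydrogen on C1 stays where it is, and so does the oxygen. C6-Cl7 is drawn as a single bond on both sides. The ether oxygen, the central carbon and its two methyl groups appear in no bond that changes.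

What is new in the product? C1-C6 rises to a double bond. C1 now bears the oxygen and one hydrogen, C6 now bears Cl7 and the former H1, and as drawn the oxygen and Cl7 stand on the same side of that double bond.

Counted from the reactant at its lowest located minimum; in this class one molecule passes through the saddle point; all at B3LYP-D3(BJ)/def2-SVP, geometries and harmonic frequencies too, as an ideal gas at 298.15 K and 1 atm. The Gibbs free energy of activation is the electronic barrier plus the changes in zero-point energy and thermal enthalpy, plus the entropy term, which is minus the temperature times the change in entropy. The barrier goes from 4.5 kcal/mol in electronic energy to 2.7 kcal/mol in free energy: by -1.8 kcal/mol. 117 reactions of the class are counted: their median correction is -1.6 kcal/mol, and four of five run from -2.6 kcal/mol to -0.8 kcal/mol; here it lies inside that range. For a further reaction of the class: its electronic barrier less 1.6 kcal/mol, margin 1.0 kcal/mol: enough in at least four of five counted reactions. For this reaction the median correction gives 2.9 kcal/mol, the computed barrier 2.7 kcal/mol: a gap of 0.2 kcal/mol, inside the margin.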